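Start with what is drawn. In `Fc1cccc([C@H:1]([CH:9]=[CH2:2])[O:5][C:6]#[N:7])c1` the carbon C1 bears three things: the fluorophenyl ring, the vinyl group made of C9 and C2, and the oxygen O5 of a cyanate group. O5 is joined to C6, and C6 carries a triple bond to N7. The fluorine stands meta to the ring carbon that is attached to C1. C2 is the unsubstituted end of the vinyl group.

Which bonds must change to reach `Fc1cccc(/[CH:1]=[CH:9]\[CH2:2][N:7]=[C:6]=[O:5])c1`? N7-C2 forms and O5-C1 breaks. C1-C9 rises to a double bond, while C9-C2 drops to a single bond. In the product the nitrogen is attached to the methylene carbon, and the chain of N7, C6 and O5 is drawn with two cumulated double bonds. The new alkene stands next to the aryl ring. At the transition state the reacting atoms form a ring of six atoms.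

What would one expect from these structures alone? The forecaster reasoned that the change from cyanate to isocyanate gives a strong driving force, and it reasoned that the new alkene next to the ring adds to it. The transition state was therefore expected to lie early on the path. The forecaster argued that the benzylic position of C1 should let the ring take up positive character once the oxygen loosens. It thought that the nitrogen of a linear cyanate would be a weak nucleophile toward a plain vinyl end. The cleavage at C1 was thus expected to run ahead of the bond formation at C2. The forecaster pictured a single transition state with no intermediate, so that the path would run as one continuous stage. It judged rearrangements of this kind to be facile, and it expected the benzylic carbon and the conjugated product to bring the barrier down further.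

Two conventions come before any number. For the energies, the level is B3LYP-D3(BJ)/def2-SVP in the gas phase and the energies are given in electronic energy, unless something else is named; a barrier is counted from the minimum at the reactant end of the path. For the bonds, bond orders are Wiberg bond orders in the IAO basis.

How high is the climb? The path passes over a barrier of 11.0 kcal/mol in electronic energy above the minimum at the reactant end of the path at B3LYP-D3(BJ)/def2-SVP in the gas phase. On the same geometries the second level gives a barrier of 16.9 kcal/mol in electronic energy above the minimum at the reactant end of the path at ωB97M-V/def2-TZVP//B3LYP-D3(BJ)/def2-SVP in the gas phase. On the height, the blind forecast of 16.0 kcal/mol for the barrier in electronic energy above the minimum at the reactant end of the path at B3LYP-D3(BJ)/def2-SVP in the gas phase lies 5.0 kcal/mol over the calculated value.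

Where on the path does the top stand? The transition state comes at 34% of the stretch of the path in which the bonds change. The blind forecast that the transition state would be early holds: judged by how far the bond changes have come, the transition state is early.

Now look past the top, at the two bonds between the allyl part and the cyanate part. In the middle of the stretch, 50% into the stretch of the path in which the bonds change, the electronic energy at B3LYP-D3(BJ)/def2-SVP in the gas phase stands at 9.3 kcal/mol above the minimum at the reactant end of the path; N7-C2 is 2.33 Å long (bond order 0.27), O5-C1 is 2.26 Å long (0.18).

What does that say about the sequence? As to which bond moves when, the blind forecast that O5-C1 would change before N7-C2 along the path holds: along the path O5-C1 changes before N7-C2.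

Is there any pause on the way? The forecast that the path would run in one stage holds: along the path the bonds change in one stage.

What remains is the product end, where the thing to look at is the contact of N7 with C2 and the distance of O5 from C1. There, 99% into the stretch of the path in which the bonds change, the electronic energy at B3LYP-D3(BJ)/def2-SVP in the gas phase stands at 18.5 kcal/mol below the minimum at the reactant end of the path; N7-C2 is 1.53 Å long (bond order 0.88), O5-C1 is 2.73 Å long (0.01).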